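`CO[C:7]1=[CH:3]C[CH:4]=[CH:2]1.O=[N+]([O-])[C:8]#[C:5]C(F)(F)F`

Notes to self on one saddle point and the several numbers that all get called its barrier. Start with the drawing. In the five-membered ring, a methylene links C3 and C4, the two ends of the diene. The methoxy group sits on C7, right next to C3, while C4 has only C2, a ring carbon bearing hydrogen, as its neighbour in the diene. On the alkyne, C8 carries the nitro group and C5 carries the trifluoromethyl group.

The step as drawn: `CO[C:7]1=[CH:3]C[CH:4]=[CH:2]1.O=[N+]([O-])[C:8]#[C:5]C(F)(F)F>>CO[C:7]1=[CH:2][C@@H:4]2C[C@H:3]1[C:8]([N+](=O)[O-])=[C:5]2C(F)(F)F`

The step drawn here, read from left to right, is a Diels-Alder reaction with an alkyne as the dienophile.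

Two bonds form, C3-C8 and C4-C5, and at the transition state the reacting atoms form a ring of six atoms. In the product, C3-C7 drops to a single bond, C2-C4 drops to a single bond, C5-C8 drops from a triple to a double bond, and C7-C2 rises to a double bond.

What is open? How high is the barrier, how does the number move from one kind of energy to the next, from which starting point is it counted, and where does the step end?

Convention for these notes: what follows is electronic energy at ωB97M-V/def2-TZVP on geometries from B3LYP-D3(BJ)/def2-SVP in the gas phase, with each barrier counted from the separated molecules, wherever nothing else is named. The calculation gives a 2.0 kcal/mol barrier at ωB97M-V/def2-TZVP//B3LYP-D3(BJ)/def2-SVP in the gas phase, in electronic energy, above the separated molecules.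

Now the kinds of energy, one at a time. Zero-point energy is the energy of vibration that a molecule keeps in its lowest vibrational state. With it included, the step has a 3.3 kcal/mol barrier at ωB97M-V/def2-TZVP//B3LYP-D3(BJ)/def2-SVP in the gas phase, in electronic energy with zero-point energy, above the separated molecules. Enthalpy comes next, with a 3.0 kcal/mol barrier at ωB97M-V/def2-TZVP//B3LYP-D3(BJ)/def2-SVP in the gas phase, in enthalpy, above the separated molecules. Free energy gives a 16.8 kcal/mol barrier at ωB97M-V/def2-TZVP//B3LYP-D3(BJ)/def2-SVP in the gas phase, in free energy (harmonic, 1 atm), above the separated molecules. The Grimme treatment of the low modes gives a 17.5 kcal/mol barrier at ωB97M-V/def2-TZVP//B3LYP-D3(BJ)/def2-SVP in the gas phase, in free energy (low modes after Grimme, 1 atm), above the separated molecules. Then the standard state changes. The harmonic treatment now stands at a 14.9 kcal/mol barrier at ωB97M-V/def2-TZVP//B3LYP-D3(BJ)/def2-SVP in the gas phase, in free energy (harmonic, 1 M), above the separated molecules, and the Grimme treatment stands at a 15.6 kcal/mol barrier at ωB97M-V/def2-TZVP//B3LYP-D3(BJ)/def2-SVP in the gas phase, in free energy (low modes after Grimme, 1 M), above the separated molecules.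

Next, the zero of the count. Up to here it has been the separated molecules. The two partners also form a complex, and that minimum at the reactant end of the path is a starting point of its own. Taking that zero, the step shows a 9.6 kcal/mol barrier at ωB97M-V/def2-TZVP//B3LYP-D3(BJ)/def2-SVP in the gas phase, in electronic energy, above the complex of the two partners. Free energy on that same zero comes to an 11.6 kcal/mol barrier at ωB97M-V/def2-TZVP//B3LYP-D3(BJ)/def2-SVP in the gas phase, in free energy (harmonic, 1 M), above the complex of the two partners.

And how far apart do the two zeros lie on the geometry level? There, counted from the complex of the two partners the barrier in electronic energy at B3LYP-D3(BJ)/def2-SVP in the gas phase is 11.0 kcal/mol higher than counted from the separated molecules. The depth of the complex is no sharp number here: in a double-zeta basis close partners borrow each other's basis functions, and that lowers both the complex and the transition state by a few kcal/mol against the separated molecules.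

Where does the step lead? The geometry level gives a -46.1 kcal/mol reaction energy at B3LYP-D3(BJ)/def2-SVP in the gas phase, in electronic energy, between the minima at the two ends of the path. The step has a -48.8 kcal/mol reaction energy at ωB97M-V/def2-TZVP//B3LYP-D3(BJ)/def2-SVP in the gas phase, in electronic energy, between the minima at the two ends of the path.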